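`CC(C)(C)Oc1cccc(-[c:8]2[n:1][s:7][c:3](=O)[o:2]2)c1`

Start with the groups. You have a benzene ring with a tert-butoxy group on one carbon and, meta to that group, a five-membered ring joined through its carbon C8: `CC(C)(C)Oc1cccc(-[c:8]2[n:1][s:7][c:3](=O)[o:2]2)c1>>CC(C)(C)Oc1cccc([C:8]#[N+:1][S-:7])c1.O=[C:3]=[O:2]`. As drawn, from left to right, this step is a loss of carbon dioxide from a 1,3,4-oxathiazol-2-one to a nitrile sulfide.

What do you find in that five-membered ring? Walk round it and you meet C8, N1, S7, C3 and O2, and then you are back at C8. C8 bears the aryl group and stands between N1 and O2. C3 bears a carbonyl oxygen outside the ring and stands between S7 and O2. N1 and S7 carry nothing beyond their two ring neighbours, and none of the five ring atoms bears a hydrogen. The tert-butoxy group is bonded to no reacting atom, and you find it unchanged on the right of the arrow.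

Which bonds have to go? Two bonds break: C8-O2 and S7-C3. With both gone, the ring is cut at two places into two fragments. One holds C3, O2 and the carbonyl oxygen. The other holds C8, N1 and S7, still attached to the aryl group.

And what is new on the right? C3-O2 rises to a double bond, which leaves C3 with two doubly bonded oxygens. C8-N1 is drawn as a triple bond, N1 bears a formal positive charge, and S7 is now a terminal atom with a formal negative charge.

Barriers from the reactant at its lowest located minimum, in electronic energy, in the gas phase, on geometries optimised at B3LYP-D3(BJ)/def2-SVP. 40.0 kcal/mol at M06-2X/def2-TZVP, 40.7 kcal/mol at ωB97M-V/def2-TZVP: this step's barrier moves by +0.7 kcal/mol between the two. That move has a median of +1.1 kcal/mol in its class (170 steps computed alike) and runs from +0.7 kcal/mol to +1.2 kcal/mol in eight of ten: this step lies at the lower edge of that span. For a next step of this class computed alike: add the class's median to the barrier at M06-2X/def2-TZVP and allow for 0.4 kcal/mol: in eight of ten or more of these steps the sum lay that near the barrier at ωB97M-V/def2-TZVP. This step's own sum, 41.1 kcal/mol, misses its barrier at ωB97M-V/def2-TZVP by 0.4 kcal/mol: within the allowance; with nothing added the two barriers lie 0.7 kcal/mol apart; this step is itself among the 170 steps counted.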